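In the reactant of `C[C:1]#[N+:3][C-:9](Cl)[CH:4]=[CH2:8]>>C[C:1]1=[N:3][C:9](Cl)=[CH:4][CH2:8]1`, C1 carries a methyl group and a triple bond to N3, the atom with the formal positive charge. N3 is bonded to C9, which bears the formal negative charge, a chlorine atom and a vinyl group, with C4 as its inner carbon and C8 as its methylene end. The step drawn here, read from left to right, is a 1,5-electrocyclisation of a C-vinyl nitrile ylide. The reacting ends of this chain of five atoms are C1 and C8. C1-C8 forms and closes a five-membered ring of C1, N3, C9, C4 and C8. C4-C8 drops to a single bond, and C9-C4 rises to a double bond. The product has no formal charges: a carbon-nitrogen double bond at C1 replaces the triple bond, C9 bears chlorine on its new double bond to C4, and C8 is a ring methylene carbon. In this class one molecule passes through the saddle point; level, geometries and harmonic frequencies: B3LYP-D3(BJ)/def2-SVP, gas phase; both barriers count from the reactant at its lowest located minimum. To the electronic barrier is added the change in zero-point energy, the energy that a molecule's vibrations keep even at absolute zero. The electronic barrier of this step, 13.5 kcal/mol, becomes 13.1 kcal/mol with zero-point energy: the correction amounts to -0.4 kcal/mol. The class is counted over 73 steps: their median correction is -0.5 kcal/mol, and four in five of them fall between -0.6 kcal/mol and -0.3 kcal/mol; the step told here lies inside that range. The rule to carry over: electronic barrier less 0.5 kcal/mol gives the barrier with zero-point energy, within 0.2 kcal/mol for at least four in five counted steps. Tried on this step: 13.5 kcal/mol with 0.5 kcal/mol taken off comes to 13.0 kcal/mol; the calculation gives 13.1 kcal/mol: 0.1 kcal/mol off, inside the margin.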